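The question: for the step `c1ccc(cc1Oc1ccc(C(C)(C)C)cc1)[C@H]1N(C(=O)CS1)[CH:8]CO.C(#N)[CH:1]=[CH2:4]>>c1c(C(C)(C)C)ccc(c1)Oc1cccc([C@H]2N([C@@H:8]([CH2:4][CH:1]C#N)CO)C(CS2)=O)c1`, how long is the forming bond at the transition state, and what is the barrier?

The substrate holds a five-membered ring of sulfur, nitrogen and three carbons. C8 is the radical carbon: it bears one hydrogen and a hydroxymethyl group and is bonded to the ring nitrogen, which also carries the ring carbonyl group. In the acrylonitrile, C1 bears the cyano group and C4 is the methylene end of the double bond. The step is an attack of a carbon radical on an alkene that carries an acceptor group. The bond C8-C4 forms, and C4-C1 becomes single. In the product the unpaired electron sits on C1, beside the cyano group.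

The forecaster reasoned that the nitrogen lone pair makes C8 a moderately stabilised, nucleophilic radical. It expected the ring carbonyl group to temper that effect. The forecaster judged acrylonitrile a well-matched partner, with charge transfer to the alkene lowering the barrier. Attack at C4 should leave the new radical delocalised by the cyano group, and the step should be clearly exothermic. That would point to an early transition state with a long forming bond. The forecaster argued that free energy would add to the electronic barrier, since the soft modes between the partners would stiffen at the saddle point.

For the forming bond, the computation shows a C8-C4 length of 2.27 Å at the transition state and a C8-C4 distance of 1.55 Å in the path's last minimum. The blind guess of 2.31 Å for C8-C4 at the transition state was 0.04 Å too long. The other bond shows C4-C1 at 1.33 Å at the path's reactant end, a C4-C1 distance of 1.36 Å at the saddle point and a C4-C1 distance of 1.49 Å at the path's end.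

How high does the barrier lie? Barriers count from the complex of the two partners, in gas-phase free energy (Grimme's treatment of low modes, 1 atm and 298 K). OrbMol v2 (a neural network potential) yielded the geometries and energies. The step has a 5.8 kcal/mol barrier. The blind guess of 8.5 kcal/mol for the barrier was 2.7 kcal/mol too high. Next comes a -19.4 kcal/mol reaction energy, between the path's two minima. Just one starting conformer and arrangement of the partners was followed. The potential was fitted to ωB97M-V with def2-TZVPD.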